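On seeing `c1c(ccc(S(=O)(/[CH:7]=[CH:1]/C#N)=O)c1)C(C(=O)N[C@@H]1C(=O)NCCCC1)(C)C.C1[CH:4]=[CH:5][CH:9]=[CH:6]1>>C(C)(C)(c1ccc(S(=O)([C@H:7]2[C@@H:1]([C@H:6]3[CH:9]=[CH:5][C@@H:4]2C3)C#N)=O)cc1)C(N[C@@H]1C(=O)NCCCC1)=O`, the forecaster thought that the cyclopentadiene would be the electron-rich partner and that the alkene with its two acceptor groups would receive its electrons. The forecaster was given the structures, the bonds that change, the method and the questions, and no number.

What would that mean for the height of the barrier? The forecaster reasoned that the arylsulfonyl group on C7 and the cyano group on C1 should both lower the acceptor orbital of the alkene. A second such group should bring the barrier clearly below that of an alkene with only one. The diene should pay little to reach the transition state, since its ring would hold it in the reactive shape. The forecaster expected contacts with the aryl ring and the sulfonyl oxygens to be partly lost at the transition state, and it reasoned that this would give back some of the gain. The remote lactam and amide portion should be a spectator.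

Which new bond should be the shorter? The forecaster argued that the two acceptor groups would be unequal. It reasoned that the sulfonyl group would be the better at stabilising a carbanion, which would make C1 the more electrophilic carbon and let negative charge gather on C7. It expected the slim cyano group to leave C1 open, whereas the tetrahedral sulfonyl group should hinder the approach of the diene to C7. C1-C6 should therefore be the shorter bond at the transition state, and C7-C4 should be the longer.

As drawn, the step is a Diels-Alder reaction.

Any number needs its terms stated. The energies and structures are those of a neural network potential, OrbMol v2. The potential approximates ωB97M-V/def2-TZVPD. Energies and geometries both include a correction from a small network taught on like steps at the potential's target DFT level. Gas-phase electronic energy is meant, measured from the two partners' complex.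

What separates the two sides of the step? The calculation arrives at a reaction energy that comes to -32.0 kcal/mol from start to end of the path. And how large is the barrier? The climb comes out as an activation barrier of 10.5 kcal/mol. The blind forecast of 13.0 kcal/mol for the barrier turned out 2.5 kcal/mol too high. A single arrangement and conformer of the partners was followed, and a lower one may exist.

Next, the bonds themselves. In the reactants C7-C1, C6-C9 and C5-C4 are drawn double and C9-C5 single; in the product C9-C5 is the double bond and the others are single. GFN2-xTB supplied charges and Wiberg bond orders.

What does the saddle point show for these bonds? The alkene bond carries a C7-C1 bond order of 1.46 at the saddle. On the diene side stand a C6-C9 bond order of 1.52 and a C5-C4 bond order of 1.44. Between them lies a C9-C5 bond order of 1.38.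

What yardstick is there for the new bonds? The product supplies C1-C6 measuring 1.57 Å at the path's end and C7-C4 measuring 1.56 Å at the path's end.

How close are the carbons at the transition state? The computed structure has a C1-C6 bond order of 0.23 at the saddle point and C1-C6 measuring 2.36 Å at the transition state. The forecast of 2.10 Å for C1-C6 proved 0.26 Å too short.

And at the other new bond? Here the structure has a C7-C4 bond order of 0.36 and C7-C4 measuring 2.12 Å in the transition structure. The forecast of 2.38 Å for C7-C4 was 0.26 Å too long. The sulfonyl group on the alkene lies under the diene (endo), and the other approach is not told here.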